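Let us put the step on the board: `CC(C)(C)Oc1cc[c:1](-[c:2]2[n:7][o:6][c:9](=O)[o:4]2)o1>>CC(C)(C)Oc1cc[c:1]([N:7]=[C:2]=[O:4])o1.O=[C:9]=[O:6]`. As drawn, from left to right, this step is a loss of carbon dioxide from a dioxazolone to an isocyanate (the Lossen type).

The forecaster thought at once of a fragmentation with a migrating group. Carbon dioxide would leave the five-membered ring while the furyl carbon C1 should slide from C2 onto N7. The forecaster reasoned that the weak N7-O6 bond would be the one to give way first. It reasoned that electron deficiency should then build at N7 and call the furan over. The forecaster judged that a furan so rich in electrons would migrate readily.

The forecaster expected the barrier of an ordinary thermal dioxazolone decomposition, slightly lowered by the donor-bearing furan. The forecaster expected N7-O6 to be well stretched at the saddle point since its cleavage should lead the process. The forecaster pictured C1 bridging C2 and N7, with C1-C2 only moderately elongated and the new C1-N7 bond still long. The forecaster concluded that the transition state should lie roughly midway between reactant and product because the leading bond would be far along and the migration only partway.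

Before the numbers, we read the board once more. The ring holds C2, N7, O6, C9 and O4, and C9 carries the exocyclic carbonyl oxygen. C1 belongs to the furan and stands next to its ring oxygen. The tert-butoxy group stands on the other carbon bonded to that oxygen. As drawn, C1-N7 forms, and C1-C2, N7-O6 and C9-O4 break. In the products, C2-O4 and O6-C9 are drawn as double bonds. We take the geometry of the saddle point, then the electrons, then the energies.

We begin at the carbon-carbon link that the furan has to leave. The calculation has a C1-C2 distance of 1.43 Å at the reactant end of the path and a C1-C2 distance of 1.47 Å at the transition state. The forecast of 1.72 Å for C1-C2 is 0.25 Å longer than the calculated value. Now we cross the ring to the nitrogen-oxygen link. The optimised structures carry an N7-O6 distance of 1.41 Å at the reactant end of the path and an N7-O6 distance of 1.99 Å at the transition state. The forecast of 2.05 Å for N7-O6 is 0.06 Å longer than the calculated value and counts as a hit. Two distances remain on the board. The new link from furan to nitrogen stands at a C1-N7 distance of 2.05 Å, and the finished isocyanate has a C1-N7 distance of 1.36 Å at the product end of the path. The carbon-oxygen link inside the ring shows a C9-O4 distance of 1.38 Å at the reactant end of the path and a C9-O4 distance of 1.82 Å at the transition state.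

Next comes our yardstick for the electrons. The charges are IAO charges and the bond orders are of Wiberg's kind, in the IAO basis, at B3LYP-D3(BJ)/def2-SVP. The bond order of C1-C2 at the transition state, 0.92, is larger than that of N7-O6, 0.33. The bond order of N7-O6 at the transition state, 0.33, is smaller than that of C9-O4, 0.40. Between the furan carbon and nitrogen we have a bond order of 0.27 for C1-N7 at the transition state. Two other ring links carry a bond order of 1.36 for C2-O4 and a bond order of 1.57 for O6-C9.

Now we ask how far each bond has travelled. N7-O6 has covered 67% of the way to its product bond order, and C9-O4 has covered 59% of the way to its product bond order. Around C1, C1-N7 has covered 23% of the way to its product bond order, and C1-C2 has covered 17% of the way to its product bond order. On average the four forming and breaking bonds stand at 41% of their change in bond order. We also note a synchronicity of 0.66 at the transition state. The blind forecast that the transition state would be central holds: this is a central transition state. As for the sequence, along the path C1-C2 lags behind N7-O6, and along the path C1-C2 lags behind C9-O4. The path has a single stage.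

Which atoms take up charge as the ring opens? We look at the two ring oxygens, each beside its own value in the reactant. Here we find O6 with a charge of -0.21 e at the reactant end of the path and O6 with a charge of -0.36 e at the transition state. Across the ring we place O4 with a charge of -0.30 e at the reactant end of the path and O4 with a charge of -0.42 e at the transition state.

Last come the energies, and we fix how we count them. Barriers are counted from the reactant at its lowest located minimum; unless something else is named they are given in electronic energy, in the gas phase, at ωB97M-V/def2-TZVP//B3LYP-D3(BJ)/def2-SVP. Before the climb we look at the whole step, where the calculation has a -38.2 kcal/mol reaction energy in electronic energy between the separate, relaxed molecules of the two sides at ωB97M-V/def2-TZVP//B3LYP-D3(BJ)/def2-SVP in the gas phase. Now the climb itself. On the geometries optimised at B3LYP-D3(BJ)/def2-SVP, the saddle point's and those of the minima on both sides, the barrier in electronic energy above the reactant at its lowest located minimum in the gas phase comes to 37.8 kcal/mol at B3LYP-D3(BJ)/def2-SVP, 33.9 kcal/mol at B3LYP-D3(BJ)/def2-TZVP, 43.6 kcal/mol at M06-2X/6-311+G(d,p), 44.1 kcal/mol at PBE0-D3(BJ)/def2-SVP and 42.1 kcal/mol at ωB97M-V/def2-TZVP. The blind forecast of 31.0 kcal/mol for the barrier in electronic energy above the reactant at its lowest located minimum at ωB97M-V/def2-TZVP//B3LYP-D3(BJ)/def2-SVP in the gas phase lies 11.1 kcal/mol under the calculated value.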